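`NN1C[N:4]1[CH3:5]`

A: Look at the ring in which the bonds change. It has three members: C5, H5a and H5b. The carbon is the methyl carbon on N4, and the two hydrogens are two of its own.

B: Give me the whole molecule.

A: The reactant is `NN1C[N:4]1[CH3:5]`. A three-membered ring of two nitrogens and one methylene carbon; one nitrogen bears an amino group, the other, N4, bears the methyl group. The products are `[H]/[C-:5]=[N+:4]1\CN1N` and `[H][H]`.

B: So the drawn changes are these: C5-H5a breaks, C5-H5b breaks, and H5a-H5b forms. Both hydrogens leave one and the same carbon.

A: Yes. C5 keeps one hydrogen and is drawn with a negative formal charge, N4 with a positive one, and the link between them is drawn double in the product. The small ring of the molecule stays as it is.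

B: Then my questions. Where on the path does the transition state lie? How do the three bonds stand relative to one another there? How high is the climb? And does the path run in one piece?

A: Two conventions before anything else. On bonding, charges are IAO charges and bond orders are Wiberg bond orders in the IAO basis. On energies, unless something else is named, an energy here is an electronic energy at B3LYP-D3(BJ)/def2-SVP in the gas phase, and a barrier is counted from the minimum at the reactant end of the path.

B: Start on the climb, then. What do the two hydrogens and their distances to C5 look like there?

A: In the calculation, at 27% of the stretch of the path in which the bonds change the electronic energy at B3LYP-D3(BJ)/def2-SVP in the gas phase is 83.2 kcal/mol above the minimum at the reactant end of the path, with H5a-H5b at 1.04 Å (bond order 0.25), C5-H5a at 1.20 Å (0.69), C5-H5b at 1.66 Å (0.60).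

B: Two carbon-hydrogen distances, each with its own value. Now the top. Where is it?

A: According to the computed path, the transition state comes at 41% of the stretch of the path in which the bonds change. As a verdict on its position, judged by how far the bond changes have come, the transition state is central.

B: And the bonds at that point?

A: For the one pair on which the calculation speaks, at the transition state, C5-H5a and H5a-H5b are about equally far along.

B: Does each bond have a midpoint of its own along the path?

A: It does: C5-H5b is half changed at 36% of the stretch of the path in which the bonds change, C5-H5a is half changed at 42% of that stretch, and H5a-H5b is half changed at 43% of that stretch.

B: Any resting place along the way?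

A: On that, the path runs in one stage.

B: Now the height.

A: The optimised saddle point gives a barrier in electronic energy above the minimum at the reactant end of the path at B3LYP-D3(BJ)/def2-SVP in the gas phase that comes to 86.6 kcal/mol. A single-point energy on the same geometries gives a barrier in electronic energy above the minimum at the reactant end of the path at ωB97M-V/def2-TZVP//B3LYP-D3(BJ)/def2-SVP in the gas phase that comes to 91.9 kcal/mol.

B: Both numbers are noted. What remains is the product end. There I want to see the hydrogen molecule, its distance from C5, and the energy at which the path arrives.

A: Close to the end of the stretch, at 97% of the stretch of the path in which the bonds change the electronic energy at B3LYP-D3(BJ)/def2-SVP in the gas phase is 75.4 kcal/mol above the minimum at the reactant end of the path, with H5a-H5b at 0.77 Å (bond order 0.93), C5-H5a at 2.03 Å (0.06), C5-H5b at 2.59 Å (0.04).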